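How far can the median of a class stand in for one of its members? I want to test that on a single case, and I start from the drawing.

The reactant is `O=[C:2]1[NH:7][C:4](=O)[CH2:9]1`. I count a ring of four atoms: C2, N7, C4, C9. C2 and C4 bear an oxygen apiece, outside the ring. N7 sits between them. The methylene carbon C9 closes the ring on the other side. The products are `O=[C:2]=[CH2:9]` and `O=[C:4]=[NH:7]`. So the ring splits into two fragments. C9-C4 breaks. N7-C2 breaks. C9 stays with C2, and C9-C2 rises to a double bond. N7 stays with C4, and N7-C4 rises to a double bond. Two bonds break, two gain double-bond character, and nothing new forms. The reacting atoms form a ring of four atoms at the transition state.

Now I need a class to lean on. What holds it together, and how many reactions stand behind its numbers?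

What makes these reactions one class: C9-C4 and N7-C2 break, and C9-C2 and N7-C4 change their bond order; one reactant molecule; the RGD1 data set, computed anew at B3LYP-D3(BJ)/def2-SVP. Nothing else is shared by rule. The numbers of the class are counted over the 40 reactions of this class from the RGD1 data set that we have computed anew, each with a path of our own that joins its two ends.

Before I take an energy, I fix the convention: what follows is electronic energy at ωB97M-V/def2-TZVP on geometries from B3LYP-D3(BJ)/def2-SVP in the gas phase wherever nothing else is named, with each barrier counted from the minimum at the reactant end of the path.

The anchor comes next. The count over these reactions yields a median barrier of the class of 51.0 kcal/mol in electronic energy above the minimum at the reactant end of the path. Toward the bottom of the spread I find a 10th-percentile barrier of the class of 37.8 kcal/mol. That median is a number of the count; it is not this reaction's barrier. What does the card say for my case, once my case is taken out of the count?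

Here the class card's estimate of 51.8 kcal/mol for the barrier in electronic energy above the minimum at the reactant end of the path at ωB97M-V/def2-TZVP//B3LYP-D3(BJ)/def2-SVP in the gas phase, made without this reaction, came out 2.1 kcal/mol too high. How large is the card's error over its own reactions? The test returns a mean absolute error of 11.5 kcal/mol for the card's own estimate of the barrier in electronic energy (the median of the other members), each member left out in turn.

Now the case itself. The calculation finds a barrier of 49.7 kcal/mol in electronic energy above the minimum at the reactant end of the path at ωB97M-V/def2-TZVP//B3LYP-D3(BJ)/def2-SVP in the gas phase. From end to end of the path it has a reaction energy of 22.0 kcal/mol in electronic energy between the minima at the two ends of the path at ωB97M-V/def2-TZVP//B3LYP-D3(BJ)/def2-SVP in the gas phase.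

The lengths remain. Two bonds break, and I ask how long they are at the saddle points. For the carbon-nitrogen bond the class has a 10th-percentile N7-C2 length of 1.61 Å at the transition states of the class, a median N7-C2 length of 2.20 Å and a 90th-percentile N7-C2 length of 2.51 Å. For the carbon-carbon bond I have only a 10th-percentile C9-C4 length of 1.69 Å.

What do the card's estimates say for my case? For one bond, the class card's estimate of 1.89 Å for C9-C4 at the transition state, made without this reaction, came out 0.04 Å too long. For the other, the class card's estimate of 2.14 Å for N7-C2 at the transition state, made without this reaction, came out 0.19 Å too short. The optimised saddle point has C9-C4 at 1.85 Å and N7-C2 at 2.33 Å at the transition state.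

Which of the two breaking bonds has come further there? I need a yardstick for that: bond orders are Wiberg bond orders in the IAO basis, at B3LYP-D3(BJ)/def2-SVP. By that yardstick, N7-C2 is further along than C9-C4 at the transition state. As for the place of the saddle point on the path, this is a late transition state.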